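Start with what sits on the reacting atoms. The diene is `CO/[CH:7]=[CH:3]/[CH:2]=[CH2:1]`: its end carbon C7 carries a methoxy group, while its other end, C1, carries hydrogens alone. The dienophile is `O=C1C[C:8](=[CH2:6])C(=O)O1`: C6 is a bare methylene end, and C8 belongs to a five-membered anhydride ring, bonded there to a carbonyl carbon and a ring methylene.

How can these two molecules join? Two new bonds must form, and you have two ways of pairing the ends. One way joins C1 to C6 and C7 to C8, the ortho pairing, drawn here for the exo ortho path: `CO/[CH:7]=[CH:3]/[CH:2]=[CH2:1].O=C1C[C:8](=[CH2:6])C(=O)O1>>CO[C@H:7]1[CH:3]=[CH:2][CH2:1][CH2:6][C@@:8]12CC(=O)OC2=O`. The other joins C1 to C8 and C7 to C6, the meta pairing, drawn here for the endo meta path: `CO/[CH:7]=[CH:3]/[CH:2]=[CH2:1].O=C1C[C:8](=[CH2:6])C(=O)O1>>CO[C@@H:7]1[CH:3]=[CH:2][CH2:1][C@@:8]2(CC(=O)OC2=O)[CH2:6]1`. Each pairing comes in an endo and an exo form, four paths in all. In every path C2-C3 rises to a double bond, while C1-C2, C3-C7 and C6-C8 each drop to a single bond. In all four the reacting atoms form a ring of six atoms.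

What would you forecast from the drawings alone? The forecaster reasoned that the methoxy group would put the largest frontier coefficient on C1. It reasoned that the anhydride would make C6 the best-matched carbon, and that the meta pairing would mismatch the large coefficients. The forecaster thought that an endo path would gain a stabilising contact with the carbonyl next to C8 and that an exo path would lack it. The forecaster expected that the endo ortho path would have the lowest barrier and that the exo ortho, endo meta and exo meta paths would come next in that order.

The level is ωB97M-V/def2-TZVP//B3LYP-D3(BJ)/def2-SVP in the gas phase and the energies are given in electronic energy, unless something else is named; a barrier is counted from the separated molecules. The blind forecast that the barriers would rise in the order the endo ortho path, the exo ortho path, the endo meta path and the exo meta path holds as far as the calculation tells them apart: in rising order of the barrier in electronic energy above the separated molecules at ωB97M-V/def2-TZVP//B3LYP-D3(BJ)/def2-SVP in the gas phase: the endo ortho path, 11.8 kcal/mol, and the exo ortho path, 12.0 kcal/mol, about the same; the exo meta path, 17.7 kcal/mol, and the endo meta path, 17.9 kcal/mol, about the same.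

Take the two ortho paths side by side. The barrier in electronic energy above the separated molecules at ωB97M-V/def2-TZVP//B3LYP-D3(BJ)/def2-SVP in the gas phase of the endo ortho path and that of the exo ortho path lie 0.2 kcal/mol apart, which counts as about the same, and the endo ortho path and the exo ortho path lie too close to name a winner.

Now cross the fork between the pairings. With both paths endo, the barrier in electronic energy above the separated molecules at ωB97M-V/def2-TZVP//B3LYP-D3(BJ)/def2-SVP in the gas phase of the endo ortho path lies 6.1 kcal/mol below that of the endo meta path. Bring in the remaining meta path: the barrier in electronic energy above the separated molecules at ωB97M-V/def2-TZVP//B3LYP-D3(BJ)/def2-SVP in the gas phase of the exo meta path lies 5.9 kcal/mol above that of the endo ortho path. The four paths span a range of 6.1 kcal/mol between the lowest and the highest value of the barrier in electronic energy above the separated molecules at ωB97M-V/def2-TZVP//B3LYP-D3(BJ)/def2-SVP in the gas phase in the series.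

What do the transition states look like? One convention comes in here: bond orders are Wiberg bond orders in the IAO basis and charges are IAO charges, at B3LYP-D3(BJ)/def2-SVP. Across the series, the transition state is early in all four paths.

How far have the new bonds come in the ortho pairing? C1-C6 at the transition state of the endo ortho path, 2.03 Å, is shorter than C7-C8, 2.67 Å, and at the transition state of the endo ortho path, C7-C8 is less advanced than C1-C6. The exo partner gives a parallel reading: C1-C6 at the transition state of the exo ortho path, 2.03 Å, is shorter than C7-C8, 2.74 Å, and at the transition state of the exo ortho path, C1-C6 is further along than C7-C8.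

Turn to the meta pairing, where C7-C6 and C1-C8 are the new bonds. C7-C6 at the transition state of the endo meta path, 2.11 Å, is shorter than C1-C8, 2.31 Å. On its exo partner, C1-C8 at the transition state of the exo meta path, 2.34 Å, is longer than C7-C6, 2.13 Å.

Next, look at the two alkene carbons of the dienophile, C6 and C8. The endo ortho path carries -0.23 e on C6 at the transition state of the endo ortho path and -0.13 e on C8. The endo meta path carries -0.28 e on C6 at the transition state of the endo meta path and -0.07 e on C8.

Where do the four paths end? The exo ortho path comes to a reaction energy of -44.8 kcal/mol in electronic energy between the separate, relaxed molecules of the two sides at ωB97M-V/def2-TZVP//B3LYP-D3(BJ)/def2-SVP in the gas phase on the exo ortho path. The endo ortho path has a reaction energy of -42.4 kcal/mol in electronic energy between the separate, relaxed molecules of the two sides at ωB97M-V/def2-TZVP//B3LYP-D3(BJ)/def2-SVP in the gas phase on the endo ortho path. For the exo meta path you get a reaction energy of -43.2 kcal/mol in electronic energy between the separate, relaxed molecules of the two sides at ωB97M-V/def2-TZVP//B3LYP-D3(BJ)/def2-SVP in the gas phase on the exo meta path. The endo meta path has a reaction energy of -41.8 kcal/mol in electronic energy between the separate, relaxed molecules of the two sides at ωB97M-V/def2-TZVP//B3LYP-D3(BJ)/def2-SVP in the gas phase on the endo meta path.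

Finally, you can set a second set of barriers beside the first. The endo ortho path has a 3.5 kcal/mol barrier in electronic energy above the separated molecules at B3LYP-D3(BJ)/def2-SVP in the gas phase on the endo ortho path. The exo ortho path shows a 3.6 kcal/mol barrier in electronic energy above the separated molecules at B3LYP-D3(BJ)/def2-SVP in the gas phase on the exo ortho path. The exo meta path comes to an 11.4 kcal/mol barrier in electronic energy above the separated molecules at B3LYP-D3(BJ)/def2-SVP in the gas phase on the exo meta path. The endo meta path has an 11.5 kcal/mol barrier in electronic energy above the separated molecules at B3LYP-D3(BJ)/def2-SVP in the gas phase on the endo meta path.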